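A: Which bonds form and which break in this cobalt hydride alkene complex? `[CoH:5]<-1(<-[C-]#[O+])(<-[P:2](c2ccccc2)(c2ccccc2)c2ccccc2)(<-[CH2:3]=[CH:4]1C[C@H]1[C@@H]2[C@H](CCC2)OC1=O)<-[C-]#[O+]>>[Co:5](<-[P:2](c1ccccc1)(c1ccccc1)c1ccccc1)(<-[C-]#[O+])(<-[C-]#[O+])[CH2:3][CH2:4]C[C@@H]1C(=O)O[C@H]2CCC[C@H]12`

B: C4-H5 forms, and Co5-H5 and Co5-C4 pass into an agostic contact.

A: What do we call a step like this?

B: The step is a hydride shift from cobalt to the inner carbon of a bound alkene.

A: How were the three points obtained?

B: The neural network potential OrbMol v2 supplied energies and geometries; OrbMol v2 approximates ωB97M-V/def2-TZVPD, and a small network taught at this level on similar steps corrected energies and geometries alike.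

A: What sits on the metal?

B: At the start Co5 bears triphenylphosphine and two carbon monoxide ligands. H5 also sits on Co5, and C3 and C4 form the alkene held side-on. C4 carries a methylene that leads to a lactone fused to a cyclopentane ring.

A: Which atoms move?

B: H5 first of all, with C3 and C4 following it.

A: How many ligand arrangements were tried, and which spin state?

B: One arrangement of the ligands was computed. At the start P2 stands opposite H5 on Co5, and at the end it stands beside H5. No other reactive group of the molecule was tested. The complex was computed as a singlet at all three points.

A: How does the alkene lie on the metal?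

B: At the start the alkene lies across the line from Co5 to H5, and at the transition state it is still partly turned. At the end H5 and C4 are held by Co5 in an agostic contact that is not drawn.

A: Take me through the moving atoms, then.

B: C4-H5 moves from 1.62 Å at the top to 1.17 Å at the finish. Co5-H5 is 1.49 Å at the top, against 1.46 Å at the outset and 1.75 Å at the finish. Co5-C4 comes to 2.11 Å at the top, against 2.10 Å at the outset and 2.24 Å at the finish.

A: And the rest of the shape?

B: C4-C3 passes from 1.39 Å through 1.41 Å at the top to 1.50 Å. At the top Co5-C3 is 2.05 Å, at the finish 1.96 Å. At the top Co5-P2 comes to 2.18 Å; it is 2.23 Å at the outset and 2.19 Å at the finish. At the top the angle C3-Co5-H5 comes to 85°. At the top the angle Co5-H5-C4 comes to 85°.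

A: Now the energies.

B: Energies are gas-phase electronic energy, counted from the starting form. The step takes a climb of 6.7 kcal/mol to the saddle point. A single starting conformer lies behind the barrier.

A: And the balance between the two ends?

B: The end minus the start is -0.5 kcal/mol, too little to call one the lower.

A: Anything to bear in mind for a moving hydrogen?

B: Electronic energies contain no zero-point energy, and a hydrogen moves in this step. Which carbon ends on cobalt was set by the drawing and not found by the calculation.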